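`Fc1ccc([C:1]#[N+:7][O-:5])cc1.FC(F)(F)[C:6]#[CH:3]>>Fc1ccc(-[c:1]2[n:7][o:5][cH:3][c:6]2C(F)(F)F)cc1`

`Fc1ccc([C:1]#[N+:7][O-:5])cc1.C1CC1[C:6]#[CH:3]>>Fc1ccc(-[c:1]2[n:7][o:5][cH:3][c:6]2C2CC2)cc1`

One class holds both reactions shown: taken from left to right as drawn, either one is a 1,3-dipolar cycloaddition of a nitrile oxide to an alkyne.

Both the trifluoromethyl member and the cyclopropyl member have the same nitrile oxide on the left-hand side: a benzene ring with a fluorine on it and, para to that fluorine, the chain C1, N7, O5. C1 is triple-bonded to N7, N7 carries a formal plus charge, and O5 carries a formal minus charge. The second molecule on the left-hand side is a terminal alkyne, with C6 triple-bonded to C3 and a hydrogen on C3. The right-hand side of each reaction is a single molecule, in which C1, N7, O5, C3 and C6 make a five-membered ring, in that order. Two new bonds stand there that the left-hand side does not have: C1-C6 forms, and O5-C3 forms. What is gone is the two triple bonds: the atoms of C1-N7 and those of C6-C3 stay joined, as ring bonds. The two formal charges are gone as well. The one group that is changed is the one on C6: a trifluoromethyl group in the trifluoromethyl member, a cyclopropyl group in the cyclopropyl member. On each side it stands directly on an atom whose bonds change: on the left-hand side on the alkyne carbon C6, on the right-hand side on the same atom as a ring carbon, bonded to C1 and C3.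

In the solvent model no structure is relaxed again: reactants and products stand as optimised in the gas phase; either member's reaction energy is a difference between the separate, relaxed molecules of the two sides: right-hand side less left-hand side; a difference of 1.0 kcal/mol or less is too close to call; above that, the lower reaction energy is the more negative or less positive one; the reaction energies compared are electronic ones, from the single level B3LYP-D3(BJ)/def2-SVP.

Taken in the gas phase, the reaction energy is -86.0 kcal/mol in the trifluoromethyl member's case and -79.0 kcal/mol in the cyclopropyl member's: a difference of 7.0 kcal/mol, and the trifluoromethyl member lies lower.

In a conductor-like polarizable continuum model of toluene, -84.8 kcal/mol is computed as the reaction energy of the trifluoromethyl member, -77.9 kcal/mol as that of the cyclopropyl member; the two differ by 6.9 kcal/mol, with the trifluoromethyl member the lower.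

Run the cyclopropyl member's reaction forwards and the trifluoromethyl member's backwards, on paper: the energy of that exchange is the cyclopropyl member's reaction energy less the trifluoromethyl member's.

The trifluoromethyl member's reaction energy shifts by +1.2 kcal/mol between the gas phase and the conductor-like model of toluene; the cyclopropyl member's shifts by +1.1 kcal/mol; with its sign, the difference is +7.0 kcal/mol before and +6.9 kcal/mol after the change, 0.1 kcal/mol apart.

From 172 reactions of this class 245 pairs were formed and counted: this change of medium shifts a reaction energy by 1.2 kcal/mol and the difference within a pair by 0.2 kcal/mol, median sizes; in eight pairs out of ten the difference changes by at most 0.4 kcal/mol; ranking is possible in the gas phase for 156 pairs: in the conductor-like model of toluene the ranking comes out the same in 147, opposite in none, too close to call in 9; this pair was itself counted for the class.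

If a further pair from the class is to be judged, take the difference as it stands in the gas phase and use that value in the conductor-like model of toluene: eight pairs out of ten stay within 0.4 kcal/mol; the lower member stays the lower in 147 of 156 pairs that can be ranked; for a single reaction energy the median shift is 1.2 kcal/mol: at least twice a difference's 0.2 kcal/mol; agreement between the two settings is counted; the accuracy of the continuum model is a separate matter.

This pair: a change of 0.1 kcal/mol in the difference, within the 0.4 kcal/mol that covers eight pairs in ten; in the gas phase as in the conductor-like model of toluene, the lower reaction energy belongs to the trifluoromethyl member.

How often such an estimate holds was counted on some computed cases of the class; for further cases it may hold less often.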